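Look at what sits on the reacting atoms before anything else. Here is the dipole, `C[N+:5](=[CH2:1])[N-:6]C(=O)C(F)(F)F`: N5 carries a methyl group and a double bond to the methylene end C1, and N6 carries the formal negative charge and a trifluoroacetyl group. Here is its partner, `C/[CH:3]=[CH:2]/C`: C2 and C3 share a double bond, and each carries one methyl group. The step as drawn is `C[N+:5](=[CH2:1])[N-:6]C(=O)C(F)(F)F.C/[CH:3]=[CH:2]/C>>C[N:5]1[CH2:1][C@H:3](C)[C@@H:2](C)[N:6]1C(=O)C(F)(F)F`.

As drawn, from left to right, this step is a 1,3-dipolar cycloaddition of an azomethine imine to an alkene.

What has to change? Two bonds form, C1-C3 and N6-C2. C1-N5 drops to a single bond, and C3-C2 drops to a single bond. The product holds a ring of five atoms, two of them nitrogen, and the ring carries two methyl groups on carbon, one on nitrogen and the acyl group.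

What would you estimate from the structures alone? The forecaster reasoned that the trifluoroacetyl group would make the dipole stable and electron-poor. It reasoned that a dialkyl alkene should suit such a partner. It expected a cost from having a methyl group at both ends of the alkene. The height it guessed came from weighing those points. For the overall energy, the forecaster reasoned that trading pi bonds for two sigma bonds should make the reaction downhill, and it expected the lost stabilisation from the acyl group and the four ring substituents to temper that.

Now to the numbers. The setting, unless another is named: electronic energy, ωB97M-V/def2-TZVP//B3LYP-D3(BJ)/def2-SVP, the gas phase, with a barrier measured from the separated molecules.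

How high is the saddle point? The calculation finds a barrier that comes to 11.0 kcal/mol in electronic energy above the separated molecules at ωB97M-V/def2-TZVP//B3LYP-D3(BJ)/def2-SVP in the gas phase. As for that height, the blind forecast of 19.0 kcal/mol for the barrier in electronic energy above the separated molecules at ωB97M-V/def2-TZVP//B3LYP-D3(BJ)/def2-SVP in the gas phase turned out 8.0 kcal/mol too high.

Is that the only number you could quote for this saddle point? Take the vibrations into account, one kind of energy at a time. The next stop is a barrier that comes to 12.7 kcal/mol in electronic energy with zero-point energy above the separated molecules at ωB97M-V/def2-TZVP//B3LYP-D3(BJ)/def2-SVP in the gas phase.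

The enthalpy of activation is the difference in enthalpy between the saddle point and the separated molecules, which counts zero-point and thermal energy along with the electronic energy. Here you read a barrier that comes to 12.0 kcal/mol in enthalpy above the separated molecules at ωB97M-V/def2-TZVP//B3LYP-D3(BJ)/def2-SVP in the gas phase.

And free energy? The step has a barrier that comes to 26.1 kcal/mol in free energy (harmonic, 1 atm) above the separated molecules at ωB97M-V/def2-TZVP//B3LYP-D3(BJ)/def2-SVP in the gas phase. Treat the low modes the other way and you have a barrier that comes to 26.4 kcal/mol in free energy (low modes after Grimme, 1 atm) above the separated molecules at ωB97M-V/def2-TZVP//B3LYP-D3(BJ)/def2-SVP in the gas phase. Then comes the standard state. The harmonic treatment now stands at a barrier that comes to 24.3 kcal/mol in free energy (harmonic, 1 M) above the separated molecules at ωB97M-V/def2-TZVP//B3LYP-D3(BJ)/def2-SVP in the gas phase. The low-mode treatment ends at a barrier that comes to 24.5 kcal/mol in free energy (low modes after Grimme, 1 M) above the separated molecules at ωB97M-V/def2-TZVP//B3LYP-D3(BJ)/def2-SVP in the gas phase.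

Where does the step lead? The path shows a -35.9 kcal/mol reaction energy in electronic energy between the minima at the two ends of the path at ωB97M-V/def2-TZVP//B3LYP-D3(BJ)/def2-SVP in the gas phase. The geometry method shows a -32.5 kcal/mol reaction energy in electronic energy between the minima at the two ends of the path at B3LYP-D3(BJ)/def2-SVP in the gas phase. The separated partners show a -47.8 kcal/mol reaction energy in electronic energy between the separate, relaxed molecules of the two sides at ωB97M-V/def2-TZVP//B3LYP-D3(BJ)/def2-SVP in the gas phase. The blind forecast of -30.0 kcal/mol for the reaction energy in electronic energy between the separate, relaxed molecules of the two sides at ωB97M-V/def2-TZVP//B3LYP-D3(BJ)/def2-SVP in the gas phase turned out 17.8 kcal/mol too high.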